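Student: How high is the barrier when these two molecules close a four-membered ring, and what does the transition state look like?

Tutor: Let me begin with what a forecaster thought who saw only the drawn structures. The forecaster reasoned that the amino group on the substituted alkene carbon would push electron density onto the methylene end. It expected that methylene carbon to attack the carbonyl carbon of the other molecule. The forecaster thought that the same amino group would steady a positive charge growing on the carbon that bears it. The carbonyl oxygen was expected to take on negative charge and to swing toward that carbon only afterwards. From this the forecaster inferred that the carbon-carbon contact would be the shorter of the two at the transition state, and that the carbon-oxygen contact would still be much longer.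

On the barrier, the forecaster argued that the hydroxy group on the carbonyl carbon would blunt its appetite for electrons, and that this would make the climb harder. It reasoned that the absence of any surrounding medium should leave the separated charges unsupported. Against that, the forecaster held that the amino group would help strongly. With one bond largely made and the other mostly unmade, the forecaster concluded that the transition state would sit in the middle of the path.

Now the names, so that we can speak precisely: partner A is `[CH2:7]=[C:1](C)N`, which bears C1 and C7, and partner B is `[O:6]=[CH:2]O`, which bears C2 and O6. The whole change is `O[CH:2]=[O:6].C[C:1](N)=[CH2:7]>>C[C@:1]1(N)[O:6][C@@H:2](O)[CH2:7]1`. Read off the drawing, C7-C2 forms and C1-O6 forms, and the four labelled atoms make up the ring of the product `C[C@@:1]1(N)[CH2:7][C@H:2](O)[O:6]1`. The double bond C1-C7 drops to a single bond, and C2-O6 drops to a single bond as well.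

Take the geometry of the saddle point. The calculation gives lengths of 1.67 Å for C7-C2 and 2.28 Å for C1-O6 at the transition state. For reference, the finished ring has a C7-C2 distance of 1.54 Å at the product end of the path and a C1-O6 distance of 1.48 Å.

How far has each bond come? A word on the measures: by bond order is meant the Wiberg bond order in the IAO basis, by charge the IAO charge, at B3LYP-D3(BJ)/def2-SVP. By these measures, C7-C2 has made 77% of its change in bond order at the transition state, while C1-O6 has made 19% of its change in bond order. The calculation also finds that the two forming bonds have made 48% of their change in bond order on average. As for the sequence, along the path C7-C2 changes before C1-O6, and along the path the bonds change in one stage.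

Where do the electrons go? The orbital energies give the direction: the gap from the HOMO of partner A to the LUMO of partner B at B3LYP-D3(BJ)/def2-SVP, 5.4 eV, is smaller than the gap from the HOMO of partner B to the LUMO of partner A at B3LYP-D3(BJ)/def2-SVP, 9.1 eV. At the saddle point the calculation finds that partner A has given up 0.53 e of charge at the transition state. On the single atoms it gives O6 with a charge of -0.45 e at the reactant end of the path and then O6 with a charge of -0.71 e at the transition state. At the amino-bearing carbon it gives C1 with a charge of 0.15 e at the reactant end of the path and C1 with a charge of 0.32 e at the transition state.

Now we need energies, and a convention for them: the level is ωB97M-V/def2-TZVP//B3LYP-D3(BJ)/def2-SVP in the gas phase and the energies are given in electronic energy, unless something else is named; a barrier is counted from the complex of the two partners. The calculation gives a barrier of 36.4 kcal/mol in electronic energy above the complex of the two partners at ωB97M-V/def2-TZVP//B3LYP-D3(BJ)/def2-SVP in the gas phase. How much does the choice of functional matter? The answer is that on this one geometry the barrier in electronic energy above the complex of the two partners in the gas phase comes to 38.4 kcal/mol at B3LYP-D3(BJ)/def2-SVP, 38.1 kcal/mol at M06-2X/def2-TZVP and 36.4 kcal/mol at ωB97M-V/def2-TZVP. Across the whole step the calculation gives a reaction energy of 5.3 kcal/mol in electronic energy between the minima at the two ends of the path at ωB97M-V/def2-TZVP//B3LYP-D3(BJ)/def2-SVP in the gas phase.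

What does it cost to bend each molecule into the shape that it has at the saddle point? Here the electronic distortion energy of partner A at B3LYP-D3(BJ)/def2-SVP in the gas phase, 17.8 kcal/mol, is smaller than that of partner B, 33.3 kcal/mol. Set against these costs, the calculation gives an electronic interaction energy of -19.0 kcal/mol between the two distorted partners at the transition state at B3LYP-D3(BJ)/def2-SVP in the gas phase.

That leaves the guesses, one at a time. On the place of the saddle point along the path, the blind forecast that the transition state would be central holds: the transition state is central. On the carbon-carbon contact, the blind forecast of 2.02 Å for C7-C2 at the transition state came out 0.35 Å too long. On the ring-closing contact to oxygen, the forecast of 2.45 Å for C1-O6 came out 0.17 Å too long. On the height of the climb, the blind forecast of 28.0 kcal/mol for the barrier in electronic energy above the complex of the two partners at ωB97M-V/def2-TZVP//B3LYP-D3(BJ)/def2-SVP in the gas phase came out 8.4 kcal/mol too low.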